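`O=C[C:1](=[CH2:6])[CH2:4][S:8][C:5]#[N:3]>>O=C[C:1]([CH2:6][N:3]=[C:5]=[S:8])=[CH2:4]`

`COC(OC)[C:1](=[CH2:6])[CH2:4][S:8][C:5]#[N:3]>>COC(OC)[C:1]([CH2:6][N:3]=[C:5]=[S:8])=[CH2:4]`

As drawn, from left to right, either reaction is a [3,3]-sigmatropic rearrangement of an allylic cyanate or thiocyanate to an isocyanate or isothiocyanate.

The formyl member and the dimethoxymethyl member differ at one place: the formyl member carries a formyl group on C1, and the dimethoxymethyl member carries a dimethoxymethyl group there, a carbon with two methoxy groups and one hydrogen. The rest of the two reactants is the same. C1 is the middle carbon of an allyl unit, joined to the methylene C6 by a double bond and to the methylene C4 by a single bond. C4 carries the sulfur S8, and S8 carries the cyano group, with C5 triple-bonded to N3. In both reactions N3-C6 forms and S8-C4 breaks. C1-C6 drops to a single bond and C4-C1 rises to a double bond. C5-S8 rises to a double bond, and N3-C5 is drawn triple on the left and double on the right. The changed group sits on C1, which neither gains nor loses a neighbour as drawn and stands next to C4 and C6, the two carbons that do. Each product keeps its group on C1, with C4 as the terminal methylene and C6 bearing the isothiocyanate through N3.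

At 1.0 kcal/mol or less a gap counts as too close to call; no structure is optimised anew in the solvent model: the geometries are the gas-phase ones; every barrier below is an electronic energy at B3LYP-D3(BJ)/def2-SVP; a barrier means, for both members, the height above the reactant at its lowest located minimum.

The formyl member comes to a barrier of 20.1 kcal/mol in the gas phase, the dimethoxymethyl member to one of 18.7 kcal/mol; between the two lies a gap of 1.4 kcal/mol, the dimethoxymethyl member being the lower.

In a conductor-like polarizable continuum model of toluene one finds a barrier of 20.5 kcal/mol for the formyl member and of 19.0 kcal/mol for the dimethoxymethyl member: the two lie 1.5 kcal/mol apart, and the dimethoxymethyl member has the lower barrier.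

The formyl member's barrier moves by +0.4 kcal/mol from the gas phase to the conductor-like model of toluene, the dimethoxymethyl member's by +0.3 kcal/mol; the dimethoxymethyl member's barrier less the formyl member's makes a gap of -1.4 kcal/mol before the change and of -1.5 kcal/mol after, a move of 0.1 kcal/mol.

Over 206 counted pairs, made of 148 reactions of this class, by size, the median move is 0.6 kcal/mol for a barrier and 0.4 kcal/mol for a gap, and eight gaps of ten move by 1.1 kcal/mol or less; counted over the 141 pairs whose gap is called in the gas phase: the same order in the conductor-like model of toluene in 137, the other order in none, too close to call in 4; this pair is one of those counted.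

Where a further pair of the class comes in, take the gap in the gas phase as the estimate of the gap in the conductor-like model of toluene, usually to within 1.1 kcal/mol; the barriers themselves move somewhat further: 0.6 kcal/mol in the median against 0.4 kcal/mol, less than twice as far; these numbers are on the change of medium alone, not on how true the continuum model is.

For this pair the gap's move is 0.1 kcal/mol: within the 1.1 kcal/mol of eight in ten; and the order stands: the lower barrier is the dimethoxymethyl member's in the gas phase and in the conductor-like model of toluene.

How often such an estimate holds was counted on some computed cases of the class; for further cases it may hold less often.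

Outside that comparison, on the same geometries, the more reliable ωB97M-V/def2-TZVP gives gas-phase barriers of 27.9 kcal/mol for the formyl member and 26.9 kcal/mol for the dimethoxymethyl member.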